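Let us start with what is drawn on the board. On the left we have `c1cc[c:7]([O:1]/[CH:3]=[N:8]/C2CCC2)cc1`. A phenyl ring sits on O1 through its carbon C7. O1 is joined to C3, C3 carries one hydrogen, and C3 is doubly bonded to N8. N8 bears a cyclobutyl group. The whole step, as drawn, is `c1cc[c:7]([O:1]/[CH:3]=[N:8]/C2CCC2)cc1>>c1cc[c:7]([N:8](C2CCC2)[CH:3]=[O:1])cc1`. On the right the phenyl ring sits on N8, which keeps its cyclobutyl group, and O1 now stands on C3 alone. Reading across, we see that C7-N8 forms and C7-O1 breaks, while O1-C3 rises to a double bond and C3-N8 drops to a single bond.

As drawn, from left to right, this step is a Chapman rearrangement.

What might one expect from the structures alone? One would expect N8 to attack C7 with its lone pair. The forecaster reasoned that a phenyl ring without electron-withdrawing groups would leave C7 unactivated, and that the barrier would pay for this. The forecaster expected C7-N8 to change before C7-O1. It expected the path to run in two stages. The transition state should sit roughly midway, with the new bond partly formed and the old one stretched but still present.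

Now we walk the path itself, and for that we need a convention: the level is B3LYP-D3(BJ)/def2-SVP in the gas phase and the energies are given in electronic energy, unless something else is named; a barrier is counted from the minimum at the reactant end of the path. Bond orders are Wiberg bond orders in the IAO basis and charges are IAO charges.

Our eyes go to C7 and its contacts with N8 and O1. At 4% of the stretch of the path in which the bonds change the electronic energy at B3LYP-D3(BJ)/def2-SVP in the gas phase is 20.6 kcal/mol above the minimum at the reactant end of the path, with C7-N8 at 2.27 Å (bond order 0.05), C7-O1 at 1.43 Å (0.93).

Where does the transition state lie? The transition state lies at 50% of the stretch of the path in which the bonds change. The blind forecast that the transition state would be central holds: the two forming and breaking bonds have made 48% of their change in bond order at the transition state, on average: by that measure (under 40% early, over 60% late) it is central; where it lies on the way, in per cent of the stretch, is another measure.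

How high is that saddle point? The calculation finds a barrier in electronic energy above the minimum at the reactant end of the path at ωB97M-V/def2-TZVP//B3LYP-D3(BJ)/def2-SVP in the gas phase that comes to 44.5 kcal/mol. Next to it stands a barrier in electronic energy above the minimum at the reactant end of the path at B3LYP-D3(BJ)/def2-SVP in the gas phase that comes to 44.9 kcal/mol. The blind forecast of 38.0 kcal/mol for the barrier in electronic energy above the minimum at the reactant end of the path at B3LYP-D3(BJ)/def2-SVP in the gas phase lies 6.9 kcal/mol under the calculated value.

Do C7-N8 and C7-O1 change together or one after the other? The blind forecast that C7-N8 would change before C7-O1 along the path stays open: the calculation does not settle it. C7-N8 is half changed at 51% of the stretch of the path in which the bonds change, and C7-O1 is half changed at 52% of that stretch.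

We return to C7-N8 and C7-O1 once more, on the far side of the saddle point. At 77% of the stretch of the path in which the bonds change the electronic energy at B3LYP-D3(BJ)/def2-SVP in the gas phase is 29.1 kcal/mol above the minimum at the reactant end of the path, with C7-N8 at 1.68 Å (bond order 0.81), C7-O1 at 2.02 Å (0.17). The point at 77% of that stretch is not the path's end: its energy stands 47.3 kcal/mol above the minimum at the product end of the path. The step as a whole has a reaction energy in electronic energy between the minima at the two ends of the path at B3LYP-D3(BJ)/def2-SVP in the gas phase that comes to -18.2 kcal/mol.

What shape does the path have from one end to the other? The blind forecast that the path would run in two stages does not hold: the path has a single stage.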